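Student: When someone quotes "the barrier" of a step, which number do they actually mean?

Tutor: Let's work that out on a real case, beginning with the bonds in `C[B:9](C)[CH2:5]/[CH:7]=[CH:8]/Cc1ccccc1>>C[B:9](C)[C@H:8](Cc1ccccc1)[CH:7]=[CH2:5]`. B9-C8 forms and B9-C5 breaks, so boron moves from C5 to C8. C5-C7 rises to a double bond and C7-C8 drops to a single bond. The two methyl groups on boron stay where they are, and the benzyl group stays on C8. The step drawn here, read from left to right, is a 1,3-borotropic shift of an allylboron compound.

So there is one saddle point between these two structures, and several things to ask about it. How high is it? Where does it stand when the kind of energy is changed? Where does it stand when another method is applied to the same geometries? And what does a surrounding continuum do?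

We need a convention to start from. Here, the level is ωB97M-V/def2-TZVP//B3LYP-D3(BJ)/def2-SVP in the gas phase and the energies are given in electronic energy, unless something else is named; a barrier is counted from the reactant at its lowest located minimum. On that footing, the step has a barrier of 13.4 kcal/mol in electronic energy above the reactant at its lowest located minimum at ωB97M-V/def2-TZVP//B3LYP-D3(BJ)/def2-SVP in the gas phase.

Now keep the saddle point and go through the kinds of energy, one at a time. The next entry is a barrier of 14.6 kcal/mol in electronic energy with zero-point energy above the reactant at its lowest located minimum at ωB97M-V/def2-TZVP//B3LYP-D3(BJ)/def2-SVP in the gas phase. Enthalpy comes after that, with a barrier of 13.7 kcal/mol in enthalpy above the reactant at its lowest located minimum at ωB97M-V/def2-TZVP//B3LYP-D3(BJ)/def2-SVP in the gas phase. The free energy of activation is the gap in Gibbs free energy between the transition state and the reactant, the quantity that rate theory connects to a rate constant. For this step, the calculation places it at a barrier of 16.7 kcal/mol in free energy (harmonic, 1 atm) above the reactant at its lowest located minimum at ωB97M-V/def2-TZVP//B3LYP-D3(BJ)/def2-SVP in the gas phase. With the low modes handled another way, the step has a barrier of 15.9 kcal/mol in free energy (low modes after Grimme, 1 atm) above the reactant at its lowest located minimum at ωB97M-V/def2-TZVP//B3LYP-D3(BJ)/def2-SVP in the gas phase. The other standard state brings a barrier of 16.7 kcal/mol in free energy (harmonic, 1 M) above the reactant at its lowest located minimum at ωB97M-V/def2-TZVP//B3LYP-D3(BJ)/def2-SVP in the gas phase. Its counterpart with the treated low modes is a barrier of 15.9 kcal/mol in free energy (low modes after Grimme, 1 M) above the reactant at its lowest located minimum at ωB97M-V/def2-TZVP//B3LYP-D3(BJ)/def2-SVP in the gas phase.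

Next, hold the structures fixed and vary the method. Keeping the structures of the saddle point and of the minima on both sides as B3LYP-D3(BJ)/def2-SVP gave them, the barrier in electronic energy above the reactant at its lowest located minimum in the gas phase is 15.7 kcal/mol at B3LYP-D3(BJ)/def2-SVP, 17.4 kcal/mol at B3LYP-D3(BJ)/def2-TZVP, 10.4 kcal/mol at M06-2X/6-31G(d), 12.8 kcal/mol at ωB97X-D/def2-SVP and 13.4 kcal/mol at ωB97M-V/def2-TZVP. Method by method, set against B3LYP-D3(BJ)/def2-SVP, B3LYP-D3(BJ)/def2-TZVP//B3LYP-D3(BJ)/def2-SVP raises the barrier, counted from the reactant at its lowest located minimum, by 1.7 kcal/mol, both in electronic energy in the gas phase. In the same comparison, set against B3LYP-D3(BJ)/def2-SVP, M06-2X/6-31G(d)//B3LYP-D3(BJ)/def2-SVP lowers the barrier, counted from the reactant at its lowest located minimum, by 5.2 kcal/mol, both in electronic energy in the gas phase. Likewise, set against B3LYP-D3(BJ)/def2-SVP, ωB97X-D/def2-SVP//B3LYP-D3(BJ)/def2-SVP lowers the barrier, counted from the reactant at its lowest located minimum, by 2.8 kcal/mol, both in electronic energy in the gas phase.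

What, then, does a continuum around the molecule do to the barrier? Going from the gas phase to a conductor-like polarizable continuum model of acetonitrile at B3LYP-D3(BJ)/def2-SVP, in electronic energy, moves the barrier, counted from the reactant at its lowest located minimum, by 0.6 kcal/mol, which counts as about the same. Also, going from the gas phase to the SMD (solvation model based on density) continuum model of acetonitrile at B3LYP-D3(BJ)/def2-SVP, in electronic energy, moves the barrier, counted from the reactant at its lowest located minimum, by 0.5 kcal/mol, which counts as about the same. For the second medium, going from the gas phase to a conductor-like polarizable continuum model of toluene at B3LYP-D3(BJ)/def2-SVP, in electronic energy, moves the barrier, counted from the reactant at its lowest located minimum, by 0.3 kcal/mol, which counts as about the same. Similarly, going from the gas phase to the SMD (solvation model based on density) continuum model of toluene at B3LYP-D3(BJ)/def2-SVP, in electronic energy, moves the barrier, counted from the reactant at its lowest located minimum, by 0.1 kcal/mol, which counts as about the same.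

Finally, where does the step lead? Boron ends up on C8, in `C=C[C@@H](Cc1ccccc1)B(C)C`. The step shows a reaction energy in electronic energy between the minima at the two ends of the path at B3LYP-D3(BJ)/def2-SVP in the gas phase that comes to 2.8 kcal/mol. The path has a reaction energy in electronic energy between the minima at the two ends of the path at ωB97M-V/def2-TZVP//B3LYP-D3(BJ)/def2-SVP in the gas phase that comes to 2.3 kcal/mol.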